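Student: What can I say about the barrier of this step, and what should I allow for a next one of its kind?

Tutor: Begin with the groups around the reacting atoms in `CC(C)(C)[C:4]([N-:3][N+:8]#[C:2]C)=[C:9](C)[CH3:7]>>CC(C)(C)/[C:4](=[N:3]/[N:8]=[CH:2]/C)[C:9](C)=[CH2:7]`: C2 carries a methyl group, C4 carries a tert-butyl group, and C9 bears two methyl groups, the carbon of one of them being C7, which holds H7. The step drawn here, read from left to right, is a [1,6] shift of hydrogen from a methyl group, cis to the dipole on the far carbon of the vinyl group, to the nitrile carbon of an N-vinyl nitrile imine, giving an azine. This shift is one of two rival steps of this nitrile imine, and this calculation does not show it to beat the other, ring closure to a 4H-pyrazole.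

The reactant is neutral overall and carries two formal charges: a negative one on N3 and a positive one on N8, which is triply bonded to C2. N3 is joined to C4, and C4 is doubly bonded to C9. Between the two drawings, H7-C7 breaks and H7-C2 forms. N8-C2 goes from a triple to a double bond. C4-N3 rises to a double bond, C9-C4 drops to a single bond, and C7-C9 rises to a double bond. What is new in the azine is at the two ends: C2 now bears the former H7 beside its methyl group, and C7 is a methylene end.

Gas phase, electronic energies, barriers from the reactant at its lowest located minimum; the geometries come from B3LYP-D3(BJ)/def2-SVP. -0.7 kcal/mol: by so much this step's barrier moves from B3LYP/def2-SVP, 18.5 kcal/mol, to B3LYP-D3(BJ)/def2-SVP, 17.8 kcal/mol. The median move among 99 steps of its class computed alike is -2.5 kcal/mol; eight of ten are found in the span from -3.3 kcal/mol to -0.9 kcal/mol: this step lies over the upper end of that span. For a next step computed alike, put the B3LYP-D3(BJ)/def2-SVP barrier at the B3LYP/def2-SVP barrier plus the class's median, allowance 1.6 kcal/mol: the sum lay that near in eight of ten or more of the steps counted. With nothing added this step's barriers at B3LYP/def2-SVP and at B3LYP-D3(BJ)/def2-SVP lie 0.7 kcal/mol apart; counting the median in, the sum is 16.0 kcal/mol, the distance 1.8 kcal/mol: outside the allowance; for this one step adding the median widens the miss. The 99 steps counted include this step.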